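`C[C:9]1(C)[CH:4]=[CH:5][C:1](Oc2ccccc2)=[CH:8][S:3]1`

The bonds to be made and broken lie among six labelled atoms, S3, C9, C4, C5, C1 and C8, in `C[C:9]1(C)[CH:4]=[CH:5][C:1](Oc2ccccc2)=[CH:8][S:3]1>>C[C:9](C)=[CH:4]/[CH:5]=[C:1](/Oc1ccccc1)[CH:8]=[S:3]`. The step drawn here, read from left to right, is a six-electron ring opening of a 2H-thiopyran, in which the bond from sulfur to the saturated ring carbon breaks, to an open-chain thiocarbonyl compound with a cis middle double bond. The reactant is a neutral six-membered ring of one sulfur atom and five carbon atoms. S3 is bonded to C9 and to C8 and bears no other group. C9 carries two methyl groups and is bonded to C4 as well. C4 and C5 bear one hydrogen each and share a double bond. C5 is joined by a single bond to C1, which carries a phenoxy group through its oxygen atom and shares a double bond with C8, and C8 bears one hydrogen. Among these six atoms one bond is lost outright: S3-C9 breaks, and the ring opens at that point. No new bond joins two atoms that were unbonded in the reactant; the remaining changes are changes of bond type along the same chain of atoms. C4-C5 drops to a single bond, as does C1-C8. S3-C8 rises to a double bond, C9-C4 rises to a double bond, and C5-C1 rises to a double bond. The product is an open chain with three double bonds: S3 now stands at one end, bonded to C8 alone, and C9, at the other end of the six atoms, bears its two methyl groups and C4. Measured from the reactant at its lowest located minimum, the two barriers share one level, B3LYP-D3(BJ)/def2-SVP, which also gave geometries and harmonic frequencies; the gas counts as ideal, 1 atm, 298.15 K; in this class one molecule passes through the saddle point. A Gibbs free energy of activation adds to the electronic barrier the changes in zero-point energy, thermal enthalpy and, times minus the temperature, entropy. In electronic energy the barrier is 22.9 kcal/mol, in free energy 20.6 kcal/mol: this step's correction comes to -2.3 kcal/mol. The entropy term alone comes to -0.8 kcal/mol: a single molecule keeps its translation and nearly all its rotation on the way to the saddle point. Among 53 steps of this class the correction runs from -2.2 kcal/mol to -1.4 kcal/mol in four cases of five, with -1.6 kcal/mol as its median; the step told here lies under that range. With 1.6 kcal/mol taken off, the electronic barrier met the barrier in free energy within 0.6 kcal/mol in at least four of five counted steps; the same serves for a further step of the class. Applied here the rule yields 21.3 kcal/mol, the calculation 20.6 kcal/mol; that leaves 0.7 kcal/mol, which is outside the margin.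

How often such an estimate holds was counted on some computed cases of the class; for further cases it may hold less often.

With the geometries unchanged, a better level, ωB97M-V/def2-TZVP, gives this step an electronic barrier of 31.2 kcal/mol.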